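The forecaster had before it the two drawn structures, the list of bonds that change, the level of theory and the medium; it had no geometry of the saddle point and no energy. The step is `C/[CH:3]=[C:6](/N)[C:8](=O)[CH2:7]N>>C[CH:3]([C:6](N)=[C:8]=O)[CH2:7]N`. As drawn, the reactant `C/[CH:3]=[C:6](/N)[C:8](=O)[CH2:7]N` carries an aminomethyl carbon, C7, on the carbonyl carbon C8, and C8 is bonded to C6, which bears an amino group and a double bond to C3. In the product `C[CH:3]([CH2:7]N)[C:6](N)=[C:8]=O` C7 stands on C3. The bond C7-C3 forms and C7-C8 breaks. C8-C6 rises to a double bond, and C6-C3 drops to a single bond. No second molecule takes part, and the four reacting atoms form a ring of four at the transition state.

The forecaster reasoned that the shift of a saturated carbon in a neutral, closed-shell molecule would be demanding, since the migrating carbon would carry neither charge nor radical character to ease the bridging. It reasoned that the electrons of the breaking bond would have to be handed to the forming bond through a tight bridged arrangement. The forecaster thought that the amino group on C6 would stabilise the reactant, and it thought that the product would keep only part of that help. The forecaster concluded that the product should lie above the reactant, and it expected a transition state displaced toward the product on that ground. For the two changing bonds, the forecaster expected C7-C3 to be stretched beyond a normal single bond, and it expected C7-C8 to be somewhat shorter than C7-C3 because C7 would not have detached.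

The geometry comes next. The calculation gives 2.47 Å for C7-C3 and 2.33 Å for C7-C8 at the transition state. To read how far each bond has changed, a convention is needed: charges are IAO charges and bond orders are Wiberg bond orders in the IAO basis, at B3LYP-D3(BJ)/def2-SVP on the data set's geometries. On that footing the saddle point shows a C7-C3 bond order of 0.32 at the transition state and a C7-C8 bond order of 0.32. On each bond's share of its change: C7-C3 has made 32% of its change in bond order, and C7-C8 has made 67% of its change in bond order. For the pair, the two forming and breaking bonds have made 50% of their change in bond order on average. The two other bonds of the ring show a C8-C6 bond order of 1.41 and a C6-C3 bond order of 1.23.

The energies need their own convention: what follows is electronic energy at B3LYP-D3/TZVP in the gas phase wherever nothing else is named, with each barrier counted from the reactant as the data set optimised it on its own. The RGD1 data set reports no path followed from this saddle point at a DFT level; it assigned the saddle point to this reaction with a trained classifier; the energies, at B3LYP-D3/TZVP, are the set's own, and the bond orders and charges are ours, at B3LYP-D3(BJ)/def2-SVP on the set's geometries. For the forward direction the calculation gives a barrier in electronic energy at B3LYP-D3/TZVP in the gas phase (above the reactant as the data set optimised it on its own) that comes to 77.8 kcal/mol. Between the two sides it gives a reaction energy of 13.1 kcal/mol in electronic energy at B3LYP-D3/TZVP in the gas phase (between the molecules of the two sides, each as the data set optimised it on its own). For the way back it gives a reverse barrier in electronic energy at B3LYP-D3/TZVP in the gas phase (above the product as the data set optimised it on its own) that comes to 64.6 kcal/mol.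

The verdicts can now be set down item by item. On the forming bond: the blind forecast of 2.05 Å for C7-C3 at the transition state was 0.42 Å too short. On the breaking bond: the forecast of 1.95 Å for C7-C8 was 0.38 Å too short. On the position of the saddle point: the blind forecast that the transition state would be late does not hold: the saddle point is central. On the barrier: the blind forecast of 58.0 kcal/mol for the barrier in electronic energy at B3LYP-D3/TZVP in the gas phase (above the reactant as the data set optimised it on its own) was 19.8 kcal/mol too low.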